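`C[Si](C)(C)[N:2]=[N+:8]=[N-:6].C1CC1[CH:5]=[CH2:4]>>C[Si](C)(C)[N:2]1[N:8]=[N:6][CH2:4][C@H:5]1C1CC1`

`FC(F)(F)c1ccc([N:2]=[N+:8]=[N-:6])cc1.C1CC1[CH:5]=[CH2:4]>>FC(F)(F)c1ccc([N:2]2[N:8]=[N:6][CH2:4][C@@H:5]2C2CC2)cc1`

One class holds both reactions shown: taken from left to right as drawn, either one is a 1,3-dipolar cycloaddition of an azide to an alkene.

The single change between the two structures is the group on N2: a silicon atom carrying three methyl groups in the trimethylsilyl member, a benzene ring carrying a trifluoromethyl group in the 4-(trifluoromethyl)phenyl member. On the left-hand side of each reaction stand two separate molecules. One is the azide, a chain of three nitrogens, N2, N8 and N6, with the varied group at the N2 end; N8 carries a formal plus charge and N6 a formal minus charge. The other is the same alkene in both members: the terminal methylene carbon C4 is double-bonded to C5, and C5 bears a cyclopropyl ring.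

On the right-hand side of each reaction stands one molecule with a new five-membered ring, running N2, N8, N6, C4, C5 and back to N2. Two bonds form: N2-C5 and N6-C4. C5-C4 drops to a single bond, and N2-N8 drops to a single bond. The formal charges on N8 and N6 are gone.

In the trimethylsilyl member, silicon is bonded directly to N2 on both sides, on an atom whose bonds change. In the 4-(trifluoromethyl)phenyl member, a ring carbon is bonded to N2 on both sides, and the trifluoromethyl group stands further off, at the ring position opposite that carbon.

Which member has the lower, that is the more negative, reaction energy is said only for differences above 1.0 kcal/mol; gas phase and electronic energy are common to the four reaction energies; reactants and products keep the structures optimised at B3LYP-D3(BJ)/def2-SVP, at whichever level their energy is computed; for both members the reaction energy is taken between the separate, relaxed molecules of the two sides, right-hand side less left-hand side.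

At B3LYP/def2-SVP the trimethylsilyl member shows a reaction energy of -14.1 kcal/mol, the 4-(trifluoromethyl)phenyl member one of -20.9 kcal/mol; the difference comes to 6.8 kcal/mol, and the lower value belongs to the 4-(trifluoromethyl)phenyl member.

At B3LYP-D3(BJ)/def2-SVP, -22.8 kcal/mol is computed as the reaction energy of the trimethylsilyl member, -29.5 kcal/mol as that of the 4-(trifluoromethyl)phenyl member: a difference of 6.7 kcal/mol, and the 4-(trifluoromethyl)phenyl member lies lower.

The 4-(trifluoromethyl)phenyl member's reaction energy less the trimethylsilyl member's equals the energy of an exchange on paper, in which the 4-(trifluoromethyl)phenyl member's reaction runs forwards and the trimethylsilyl member's backwards.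

From B3LYP/def2-SVP to B3LYP-D3(BJ)/def2-SVP, -8.7 kcal/mol is the shift of the trimethylsilyl member's reaction energy and -8.6 kcal/mol that of the 4-(trifluoromethyl)phenyl member's; with its sign, the difference is -6.8 kcal/mol before and -6.7 kcal/mol after the change, 0.1 kcal/mol apart.

In this class, where 490 pairs of 505 reactions are counted, one reaction energy shifts by 7.2 kcal/mol and a pair's difference by 0.7 kcal/mol (median sizes); in eight pairs out of ten the difference changes by 1.2 kcal/mol at most; 353 pairs can be ranked at B3LYP/def2-SVP, and at B3LYP-D3(BJ)/def2-SVP the ranking is unchanged in 310, reversed in none and lost, as too close, in 43; this pair was itself counted.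

For one more pair from the class, the difference at B3LYP-D3(BJ)/def2-SVP can be put equal to the one at B3LYP/def2-SVP, a rule that is off by 1.2 kcal/mol or less eight times out of ten; in 310 of the 353 ranked pairs the lower member stays the same; the 0.7 kcal/mol of a difference compares with 7.2 kcal/mol for a reaction energy on its own: at least double; agreement between the two settings is counted; the accuracy of either level is a separate matter.

This pair: a change of 0.1 kcal/mol in the difference, within the 1.2 kcal/mol that covers eight pairs in ten; the ranking is the same both times: the 4-(trifluoromethyl)phenyl member lies lower at B3LYP/def2-SVP and at B3LYP-D3(BJ)/def2-SVP.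

How often such an estimate holds was counted on some computed cases of the class; for further cases it may hold less often.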